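I look at what sits around the reacting atoms in `CC(=O)[C:8](=[CH2:9])[CH2:5][Se@@:6](C)=[O:7]>>CC(=O)[C:8]([CH2:9][O:7][Se:6]C)=[CH2:5]`. C8 carries the acetyl group and stands between two carbons, C5 and C9. C9 is the alkene end, double-bonded to C8. C5 is a methylene joined to Se6. Se6 carries a methyl group and O7.

Now I commit to the bond changes. C9-O7 forms. C5-Se6 breaks. C8-C5 rises to a double bond. C9-C8 drops to a single bond. Se6-O7 drops to a single bond. At the transition state, C5, Se6, O7, C9 and C8 make up a ring of five atoms. As drawn, from left to right, this step is a [2,3]-sigmatropic rearrangement of an allylic sulfoxide or selenoxide (the Mislow-Evans type).

How high should the climb be, judging from the structures alone? The forecaster pictured one cyclic shift with no charged intermediate. The forecaster reasoned that the acetyl group would make the alkene electron-poor and, mistakenly, that attack of O7 on C9 should be disfavoured, when that polarity in fact favours attack of the nucleophilic oxygen on the enone's β carbon. The forecaster argued that the carbonyl should stabilise negative charge building toward C8. The forecaster expected the weak, long carbon-selenium bond to break easily.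

And the energy of the whole step? The forecaster expected the acetyl group to stay conjugated on both sides and to shift the balance only slightly. The forecaster reasoned that giving up the weak selenium-oxygen double bond and a carbon-selenium bond for a strong carbon-oxygen bond and a selenium-oxygen single bond should pay. The product should lie clearly below the reactant.

Now I need real energies. Energies are given in electronic energy at ωB97M-V/def2-TZVP//B3LYP-D3(BJ)/def2-SVP in the gas phase, unless something else is named, and a barrier is counted from the reactant at its lowest located minimum.

I take the climb next. The calculation gives a barrier of 14.7 kcal/mol in electronic energy above the reactant at its lowest located minimum at ωB97M-V/def2-TZVP//B3LYP-D3(BJ)/def2-SVP in the gas phase. The blind forecast of 15.0 kcal/mol for the barrier in electronic energy above the reactant at its lowest located minimum at ωB97M-V/def2-TZVP//B3LYP-D3(BJ)/def2-SVP in the gas phase was 0.3 kcal/mol too high, which counts as a hit.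

I keep the geometries and change the method alone. On the geometries optimised at B3LYP-D3(BJ)/def2-SVP, the saddle point's and those of the minima on both sides, the barrier in electronic energy above the reactant at its lowest located minimum in the gas phase comes to 8.6 kcal/mol at B3LYP-D3(BJ)/def2-SVP, 7.5 kcal/mol at B3LYP/6-31G(d), 10.3 kcal/mol at B3LYP-D3(BJ)/def2-TZVP, 14.8 kcal/mol at M06-2X/def2-TZVP and 14.7 kcal/mol at ωB97M-V/def2-TZVP.

I set each of these against the level of the geometry. The smaller basis comes up front. Set against B3LYP-D3(BJ)/def2-SVP, B3LYP/6-31G(d)//B3LYP-D3(BJ)/def2-SVP lowers the barrier, counted from the reactant at its lowest located minimum, by 1.1 kcal/mol, both in electronic energy in the gas phase (this shift includes the effect of dropping the dispersion correction). Then I go to the triple-zeta basis with the same functional. Set against B3LYP-D3(BJ)/def2-SVP, B3LYP-D3(BJ)/def2-TZVP//B3LYP-D3(BJ)/def2-SVP raises the barrier, counted from the reactant at its lowest located minimum, by 1.7 kcal/mol, both in electronic energy in the gas phase. Then I change the functional as well. Set against B3LYP-D3(BJ)/def2-SVP, M06-2X/def2-TZVP//B3LYP-D3(BJ)/def2-SVP raises the barrier, counted from the reactant at its lowest located minimum, by 6.2 kcal/mol, both in electronic energy in the gas phase.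

Last come the surroundings, with two continuum models for each of two solvents. I begin with one solvent. Going from the gas phase to a conductor-like polarizable continuum model of acetonitrile at B3LYP-D3(BJ)/def2-SVP, in electronic energy, raises the barrier, counted from the reactant at its lowest located minimum, by 2.0 kcal/mol. I switch the model. Going from the gas phase to the SMD (solvation model based on density) continuum model of acetonitrile at B3LYP-D3(BJ)/def2-SVP, in electronic energy, raises the barrier, counted from the reactant at its lowest located minimum, by 1.3 kcal/mol.

Now the other solvent, in the same order. Going from the gas phase to a conductor-like polarizable continuum model of toluene at B3LYP-D3(BJ)/def2-SVP, in electronic energy, moves the barrier, counted from the reactant at its lowest located minimum, by 1.0 kcal/mol, which counts as about the same. I switch the model again. Going from the gas phase to the SMD (solvation model based on density) continuum model of toluene at B3LYP-D3(BJ)/def2-SVP, in electronic energy, moves the barrier, counted from the reactant at its lowest located minimum, by 0.2 kcal/mol, which counts as about the same.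

Where does the step lead? I read a reaction energy in electronic energy between the minima at the two ends of the path at ωB97M-V/def2-TZVP//B3LYP-D3(BJ)/def2-SVP in the gas phase that comes to -11.7 kcal/mol. I also note a reaction energy in electronic energy between the minima at the two ends of the path at B3LYP-D3(BJ)/def2-SVP in the gas phase that comes to -16.5 kcal/mol. I finish with a reaction energy in electronic energy between the separate, relaxed molecules of the two sides at ωB97M-V/def2-TZVP//B3LYP-D3(BJ)/def2-SVP in the gas phase that comes to -13.2 kcal/mol. The blind forecast of -14.0 kcal/mol for the reaction energy in electronic energy between the separate, relaxed molecules of the two sides at ωB97M-V/def2-TZVP//B3LYP-D3(BJ)/def2-SVP in the gas phase was 0.8 kcal/mol too low, which counts as a hit.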